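Let us draw what met the forecaster's eye: `COC(=O)[C:6](/[CH:3]=[CH:8]/C1OCCO1)=[N+:1]=[N-:4]>>COC(=O)[C:6]1=[CH:3][C@H:8](C2OCCO2)[N:4]=[N:1]1`. The forecaster pictured the terminal nitrogen N4 of the diazo group reaching round to the far alkene carbon C8.

As drawn, from left to right, this step is a 1,5-electrocyclisation of a vinyldiazo compound to a 3H-pyrazole.

Let us read the drawing together, slowly. C6 carries the ester group and the diazo unit, C3 and C8 are the two alkene carbons, and C8 carries the dioxolane ring. N1 is the inner nitrogen, bonded to C6, and N4 is the outer one. C8-N4 forms, C3-C6 rises to a double bond, and C8-C3 and C6-N1 each drop to a single bond. The product has a five-membered ring holding two adjacent nitrogens.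

How high should the climb be? The forecaster reasoned that cyclisations of this kind should need only mild heating. From that the forecaster concluded that the barrier should lie within reach of gentle warming. The forecaster thought that the ester group on C6 should stabilise the diazo carbon in the reactant. Some of that stabilisation would be lost on the way to the transition state, and the forecaster expected a somewhat raised barrier from it.

And what should the transition state look like? The forecaster reasoned that no bond breaks, so the step should release a great deal of energy. That release should pull the transition state toward the reactant side, and the forecaster expected an early structure. The forming C8-N4 distance should still be long at that point, and the double bonds should have shifted only in part.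

Now we open the calculation. The path runs in one stage, and the saddle point has a single imaginary frequency of 377i cm-1. The new bond is where we look next. In the optimised structure we find C8-N4 measuring 2.16 Å at the transition state, and the forecast of 2.25 Å for C8-N4 came out 0.09 Å too long, which counts as a hit. The closed ring has C8-N4 measuring 1.47 Å at the product end of the path.

To ask how far the bonds have come, we need one convention: by bond order is meant the Wiberg bond order in the IAO basis, by charge the IAO charge, at B3LYP-D3(BJ)/def2-SVP. The new bond shows a C8-N4 bond order of 0.45 at the transition state, and C8-N4 has covered 42% of the way to its product bond order. Around the ring, the calculation has a C3-C6 bond order of 1.42, a C8-C3 bond order of 1.40 and an N1-N4 bond order of 2.13. On the position of the saddle point along the path, the blind forecast that the transition state would be early does not hold: this is a central transition state.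

For the two atoms of the new bond we write down the charges as well: C8 with a charge of -0.20 e at the reactant end of the path, then C8 with a charge of -0.19 e at the transition state. Its partner has N4 with a charge of -0.06 e at the reactant end of the path, then N4 with a charge of -0.08 e at the transition state.

Energies come next on the board. The level is ωB97M-V/def2-TZVP//B3LYP-D3(BJ)/def2-SVP in the gas phase and the energies are given in electronic energy, unless something else is named; a barrier is counted from the minimum at the reactant end of the path. Closing the ring comes with a reaction energy in electronic energy between the minima at the two ends of the path at ωB97M-V/def2-TZVP//B3LYP-D3(BJ)/def2-SVP in the gas phase that comes to -6.2 kcal/mol. We can also surround the molecule with a continuum. Going from the gas phase to the SMD (solvation model based on density) continuum model of toluene at B3LYP-D3(BJ)/def2-SVP, in electronic energy, moves the barrier, counted from the minimum at the reactant end of the path, by 0.8 kcal/mol, which counts as about the same. Going from the gas phase to the SMD (solvation model based on density) continuum model of acetonitrile at B3LYP-D3(BJ)/def2-SVP, in electronic energy, lowers the barrier, counted from the minimum at the reactant end of the path, by 1.4 kcal/mol.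

That leaves the height of the climb itself. The barrier in electronic energy above the minimum at the reactant end of the path in the gas phase, always with the saddle point and the minima on both sides as optimised at B3LYP-D3(BJ)/def2-SVP, comes to 29.8 kcal/mol at B3LYP-D3(BJ)/def2-SVP, 27.8 kcal/mol at B3LYP/6-31G(d), 27.6 kcal/mol at B3LYP-D3(BJ)/6-31G(d), 30.7 kcal/mol at ωB97X-D/6-311+G(d,p) and 29.9 kcal/mol at ωB97M-V/def2-TZVP. The blind forecast of 19.0 kcal/mol for the barrier in electronic energy above the minimum at the reactant end of the path at ωB97M-V/def2-TZVP//B3LYP-D3(BJ)/def2-SVP in the gas phase came out 10.9 kcal/mol too low.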